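The bonds to be made in `Clc1ccc([N:2]=[N+:4]=[N-:9])cc1.C[C:3](C=O)=[CH2:6]>>C[C@:3]1(C=O)[N:2](c2ccc(Cl)cc2)[N:4]=[N:9][CH2:6]1` are N2-C3 and N9-C6. N2 carries the chlorophenyl ring, N4 is the middle nitrogen of the azide and N9 its terminal nitrogen. C3 carries the methyl group and the aldehyde group, and C6 is the methylene end of the alkene. The step drawn here, read from left to right, is a 1,3-dipolar cycloaddition of an azide to an alkene. Every atom of both reactants ends up in the product, and no group leaves. What is given up is multiple-bond character: C3-C6 drops to a single bond, and N2-N4 drops to a single bond. The formal charges of the azide are gone in the product, where C3, N2, N4, N9 and C6 form a ring of five atoms.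

The saddle point and the minima on both sides were optimised at B3LYP-D3(BJ)/def2-SVP in the gas phase, and every other level enters as a single point on those geometries. At that saddle point the reacting atoms form a ring of five atoms, and the carbonyl group on C3 is s-trans, with its oxygen on the side of its bond to C3 away from the double bond C3-C6. Two questions are open. How high does this saddle point stand at each level, and what reaction energy does each level give?

Unless something else is named, barriers are counted from the separated molecules and given in electronic energy, in the gas phase, at B3LYP-D3(BJ)/def2-SVP. The geometry's own level supplies the reference, a barrier that comes to 12.0 kcal/mol above the separated molecules, in electronic energy at B3LYP-D3(BJ)/def2-SVP in the gas phase. A single point with a second basis set gives a barrier that comes to 10.3 kcal/mol above the separated molecules, in electronic energy at B3LYP-D3(BJ)/6-31G(d)//B3LYP-D3(BJ)/def2-SVP in the gas phase. The next single point gives a barrier that comes to 14.9 kcal/mol above the separated molecules, in electronic energy at PBE0-D3(BJ)/def2-TZVP//B3LYP-D3(BJ)/def2-SVP in the gas phase. Turning to the remaining functional, the calculation arrives at a barrier that comes to 15.7 kcal/mol above the separated molecules, in electronic energy at M06-2X/6-31G(d)//B3LYP-D3(BJ)/def2-SVP in the gas phase. Its partner level, with the remaining basis set, comes out with a barrier that comes to 17.6 kcal/mol above the separated molecules, in electronic energy at M06-2X/6-311+G(d,p)//B3LYP-D3(BJ)/def2-SVP in the gas phase.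

Now the product side of the path, taken through the levels in the same order. The reference here is a reaction energy that comes to -22.8 kcal/mol between the separate, relaxed molecules of the two sides, in electronic energy at B3LYP-D3(BJ)/def2-SVP in the gas phase. The second basis set brings a reaction energy that comes to -24.5 kcal/mol between the separate, relaxed molecules of the two sides, in electronic energy at B3LYP-D3(BJ)/6-31G(d)//B3LYP-D3(BJ)/def2-SVP in the gas phase. The next single point brings a reaction energy that comes to -25.4 kcal/mol between the separate, relaxed molecules of the two sides, in electronic energy at PBE0-D3(BJ)/def2-TZVP//B3LYP-D3(BJ)/def2-SVP in the gas phase. The last two levels come with a reaction energy that comes to -30.4 kcal/mol between the separate, relaxed molecules of the two sides, in electronic energy at M06-2X/6-31G(d)//B3LYP-D3(BJ)/def2-SVP in the gas phase. The final entry is a reaction energy that comes to -27.0 kcal/mol between the separate, relaxed molecules of the two sides, in electronic energy at M06-2X/6-311+G(d,p)//B3LYP-D3(BJ)/def2-SVP in the gas phase.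

How far, then, does each barrier stand from the reference value of the geometry's own level? Going from B3LYP-D3(BJ)/def2-SVP to B3LYP-D3(BJ)/6-31G(d)//B3LYP-D3(BJ)/def2-SVP, in electronic energy in the gas phase, lowers the barrier, counted from the separated molecules, by 1.7 kcal/mol. For the next level, going from B3LYP-D3(BJ)/def2-SVP to PBE0-D3(BJ)/def2-TZVP//B3LYP-D3(BJ)/def2-SVP, in electronic energy in the gas phase, raises the barrier, counted from the separated molecules, by 2.9 kcal/mol. Among the remaining two, going from B3LYP-D3(BJ)/def2-SVP to M06-2X/6-31G(d)//B3LYP-D3(BJ)/def2-SVP, in electronic energy in the gas phase, raises the barrier, counted from the separated molecules, by 3.7 kcal/mol. Finally, going from B3LYP-D3(BJ)/def2-SVP to M06-2X/6-311+G(d,p)//B3LYP-D3(BJ)/def2-SVP, in electronic energy in the gas phase, raises the barrier, counted from the separated molecules, by 5.6 kcal/mol.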